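In `C=[C:1]([CH:8]=[CH2:5])[CH2:4][NH:7]C>>C[N:7]=[CH2:4].C=[C:1]=[CH:8][CH3:5]`, C5-H7 has to be made, and N7-H7 and C4-C1 have to be broken. The class of this step gathers steps that start from one molecule, drawn from two public data sets and recomputed at one level, in each of which, as here, a carbon-hydrogen bond forms, a carbon-carbon bond breaks, a hydrogen-nitrogen bond breaks, a carbon-carbon single bond becomes a double bond, a carbon-nitrogen single bond becomes a double bond and a carbon-carbon double bond becomes a single bond. For the class it counts which bonds change and which of them share an atom, nothing else in the molecule; no member has more than 10 non-hydrogen atoms. The reactant is a secondary amine with a conjugated diene in its carbon chain. N7 carries a methyl group, H7 and the methylene carbon C4. C4 is bonded to C1, an internal diene carbon, and C1 bears a terminal methylene group through a double bond. The second double bond of the diene runs from C8, which carries one hydrogen, to the terminal carbon C5, which carries two. At the saddle point C1, C4, N7, H7, C5 and C8 form a ring of six atoms. H7 is transferred from N7 to C5, and the loss of C4-C1 divides the reactant into two molecules. C4-N7 rises to a double bond, C8-C1 rises to a double bond, and C5-C8 drops to a single bond. The products are the imine `[CH2:4]=[N:7]C` and the allene `C=[C:1]=[CH:8][CH3:5]`: N7 now bears two carbons, C1 stands between two double bonds, and C5 is a methyl carbon on C8. The two barriers told here count from the minimum at the reactant end of the path; in this class one molecule passes through the saddle point; all at B3LYP-D3(BJ)/def2-SVP, geometries and harmonic frequencies too, as an ideal gas at 298.15 K and 1 atm. Zero-point energy, thermal enthalpy and entropy all change on the way up; the first two changes, and minus the temperature times the third, make the electronic barrier a free energy of activation. The electronic barrier of this step, 57.4 kcal/mol, becomes 52.5 kcal/mol in free energy: the correction amounts to -4.9 kcal/mol. 44 of this class's steps give a median correction of -4.2 kcal/mol; their middle four fifths span -5.0 kcal/mol to -2.7 kcal/mol; the step told here lies inside that range. An estimate for a further step of the class: its electronic barrier with 4.2 kcal/mol taken off, give or take 1.5 kcal/mol; at least four counted steps in five bear that out. 57.4 kcal/mol less 4.2 kcal/mol leaves 53.2 kcal/mol; computed: 52.5 kcal/mol; the gap, 0.7 kcal/mol, lies inside the margin.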